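`CS[C:8](=[S:2])[O:5][C@H:1](C=O)[CH2:9]C(F)(F)F>>CS[C:8]([SH:2])=[O:5].O=C/[CH:1]=[CH:9]\C(F)(F)F`

`CC[CH2:9][C@@H:1](C=O)[O:5][C:8](SC)=[S:2]>>CC/[CH:9]=[CH:1]\C=O.CS[C:8](=[O:5])[SH:2]`

The two reactions drawn here belong to one class: read from left to right, each is a Chugaev elimination.

What stays the same in both: a xanthate ester on a secondary carbon. C1 carries an aldehyde group and is joined through O5 to C8, and C8 holds the thione sulfur S2 and a methylthio group. C9 is the next carbon along the chain from C1, and it carries H9. In both reactions the H9-S2 bond forms, the H9-C9 bond breaks and the C1-O5 bond breaks. S2, C8, O5, C1, C9 and H9 are the reacting atoms, a ring of six at the transition state. C9-C1 rises to a double bond, O5-C8 rises to a double bond and C8-S2 drops to a single bond. The one change is the group on C9: a trifluoromethyl group in the trifluoromethyl member, an ethyl group in the ethyl member. The varied group therefore stands directly on a reacting atom, the carbon that gives up H9. Each member gives the same small molecule, a thiocarbonate that keeps the methylthio group and bears a free thiol. The other product is an enal with C1 and C9 as its alkene carbons, the aldehyde group and the group on C9 drawn cis.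

One set of geometries, from B3LYP-D3(BJ)/def2-SVP, serves both kinds of energy, and the harmonic frequencies come from there too; the numbers compared are barriers at B3LYP-D3(BJ)/def2-SVP in the gas phase; for either member a barrier is the height above the reactant at its lowest located minimum; which barrier is the lower is said only for gaps over 1.0 kcal/mol; a free energy here means 298.15 K and an ideal gas at 1 atm for every molecule.

In electronic energy one finds a barrier of 40.6 kcal/mol for the trifluoromethyl member and of 38.4 kcal/mol for the ethyl member: the two lie 2.2 kcal/mol apart, and the ethyl member has the lower barrier.

For the trifluoromethyl member the barrier in free energy is 35.7 kcal/mol, for the ethyl member it is 34.4 kcal/mol: the two lie 1.3 kcal/mol apart, and the ethyl member has the lower barrier.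

From electronic energy to free energy the trifluoromethyl member's barrier moves by -4.9 kcal/mol and the ethyl member's by -4.0 kcal/mol; the ethyl member's barrier less the trifluoromethyl member's makes a gap of -2.2 kcal/mol before the change and of -1.3 kcal/mol after, a move of 0.9 kcal/mol.

Over 117 counted pairs, made of 137 reactions of this class, a gap moves by 0.7 kcal/mol in the median where a barrier moves by 5.1 kcal/mol (sizes alone), and by 1.3 kcal/mol or less in eight pairs of ten; where the gap is called in electronic energy, in 85 pairs, the order holds in free energy in 71, turns in none and is too close to call in 14; this pair is among those counted.

When a further pair of the class is taken up, take the gap in electronic energy as the estimate of the gap in free energy, usually to within 1.3 kcal/mol; a barrier by itself moves by 5.1 kcal/mol in the median, at least twice as far as a gap (0.7 kcal/mol); these numbers are on the change of the kind of energy alone, not on how true the harmonic treatment is.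

Worked on this pair: a move of 0.9 kcal/mol, within the allowance of 1.3 kcal/mol; the ethyl member has the lower barrier in electronic energy and in free energy alike: the order holds.

How often such an estimate holds was counted on some computed cases of the class; for further cases it may hold less often.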